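The question is this: when the nitrone `C/[N+:6]([O-:2])=[CH:1]/c1cccc(C#N)c1` meets the terminal alkyne `FC(F)C[C:5]#[CH:9]`, which of the two possible ring closures has the lower barrier, and what sets its transition state apart?

The answer starts from what the paths share. Both begin with these two molecules, and both end in a five-membered ring that holds N6, O2, C1 and the two alkyne carbons, C5 and C9. On each path two new bonds form in one reaction step: C1 takes up one alkyne carbon and O2 takes up the other. On each path C1-N6 drops to a single bond, and the triple bond C5-C9 ends as a double bond inside the ring. The methyl group stays on N6, the aryl ring with its cyano group stays on C1, and the difluoroethyl chain stays on C5.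

The paths part over which alkyne carbon goes to which end of the nitrone. On the substituted carbon at carbon path, drawn as `C/[N+:6]([O-:2])=[CH:1]/c1cccc(C#N)c1.FC(F)C[C:5]#[CH:9]>>C[N:6]1[O:2][CH:9]=[C:5](CC(F)F)[C@H:1]1c1cccc(C#N)c1`, C1-C5 and O2-C9 form, and the product is `C[N:6]1[O:2][CH:9]=[C:5](CC(F)F)[C@H:1]1c1cccc(C#N)c1`: the carbon with the chain is bonded to C1, and the terminal carbon C9 is bonded to O2. On the substituted carbon at oxygen path, drawn as `C/[N+:6]([O-:2])=[CH:1]/c1cccc(C#N)c1.FC(F)C[C:5]#[CH:9]>>C[N:6]1[O:2][C:5](CC(F)F)=[CH:9][C@@H:1]1c1cccc(C#N)c1`, C1-C9 and O2-C5 form, and the product is `C[N:6]1[O:2][C:5](CC(F)F)=[CH:9][C@@H:1]1c1cccc(C#N)c1`: the carbon with the chain is now bonded to O2. Three matters are open. How far has each transition state come? How high is each barrier? Which features of the two transition states differ?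

Take the transition states in common terms to begin with. By bond order is meant the Wiberg bond order in the IAO basis, by charge the IAO charge, at B3LYP-D3(BJ)/def2-SVP. On both paths the reacting atoms form a ring of five atoms at the transition state, and the transition state is early in both paths. In the calculation, the two paths are about the same in the mean share of their change in bond order that the two forming bonds have made and the charge on C1, all at the transition state.

Next comes the height of each barrier. Unless the sentence names something else, read every energy as electronic energy at ωB97M-V/def2-TZVP on geometries from B3LYP-D3(BJ)/def2-SVP in the gas phase and every barrier as measured from the separated molecules. Both paths start from the same two molecules. From the substituted carbon at carbon path to the substituted carbon at oxygen path the barrier in electronic energy above the separated molecules at ωB97M-V/def2-TZVP//B3LYP-D3(BJ)/def2-SVP in the gas phase goes down by 2.0 kcal/mol, from 14.7 kcal/mol to 12.7 kcal/mol. On this gap, the substituted carbon at oxygen path is favoured over the substituted carbon at carbon path, of the paths computed. The geometry calculation supplies a second pair of numbers for the barrier. The barrier in electronic energy above the separated molecules at B3LYP-D3(BJ)/def2-SVP in the gas phase on the substituted carbon at oxygen path, 7.7 kcal/mol, is lower than that on the substituted carbon at carbon path, 9.1 kcal/mol. The two products come next. The reaction energy in electronic energy between the separate, relaxed molecules of the two sides at ωB97M-V/def2-TZVP//B3LYP-D3(BJ)/def2-SVP in the gas phase on the substituted carbon at carbon path, -47.6 kcal/mol, is higher than that on the substituted carbon at oxygen path, -48.8 kcal/mol.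

What, then, differs at the two transition states? One matter is how evenly the two new bonds form on each path. At the transition state of the substituted carbon at carbon path, O2-C9 and C1-C5 are about equally far along. Setting the two paths side by side, the synchronicity at the transition state of the substituted carbon at oxygen path, 0.89, is smaller than that at the transition state of the substituted carbon at carbon path, 0.96.

Another matter is the charge on the two alkyne carbons, which swap partners between the paths. The calculation has C5 with a charge of -0.11 e at the transition state of the substituted carbon at carbon path beside C9 with a charge of -0.13 e. The other transition state has C9 with a charge of -0.26 e at the transition state of the substituted carbon at oxygen path beside C5 with a charge of 0.03 e.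

The oxygen atom takes a new bond on both paths, and its charge can be compared directly. The charge on O2 at the transition state of the substituted carbon at oxygen path, -0.45 e, is more negative than that at the transition state of the substituted carbon at carbon path, -0.41 e. Does the barrier go along with the charge on O2 at the transition state?

In this pair the lower barrier in electronic energy above the separated molecules at ωB97M-V/def2-TZVP//B3LYP-D3(BJ)/def2-SVP in the gas phase goes with the more negative charge on O2 at the transition state.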